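What do the drawn structures show? In `[CH2:6]=[N+:4]=[N-:8]` a methylene end, C6, is joined through the central N4 to the terminal N8, which carries the formal negative charge. In `CC/[CH:9]=[CH:2]/[N+](=O)[O-]` the double bond C9-C2 bears an ethyl group on C9 and a nitro group on C2, on opposite sides. In the product `CC[C@H:9]1[CH2:6][N:4]=[N:8][C@@H:2]1[N+](=O)[O-]` a five-membered ring has closed. C6-C9 forms and N8-C2 forms, and C9-C2 and C6-N4 each drop to a single bond. At the transition state the reacting atoms form a ring of five atoms.

How high should the barrier be? The forecaster reasoned that the nitro group on C2 would make C9 the electrophilic site. It reasoned that the carbon end of the dipole should attack there, while the terminal nitrogen would close onto the nitro-bearing carbon. The forecaster judged this pairing to be the electronically matched one. It expected the nitro group to bring the barrier down against that of a plain alkene, and the ethyl group was thought to count for little.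

How much energy should be set free? The forecaster argued that two pi bonds would be traded for two sigma bonds in a relaxed ring. It thought that the diazo group would give up part of its stabilisation, and that the nitroalkene would give up the conjugation of its double bond with the nitro group.

Now the convention: what follows is electronic energy at ωB97M-V/def2-TZVP on geometries from B3LYP-D3(BJ)/def2-SVP in the gas phase wherever nothing else is named, with each barrier counted from the separated molecules. The saddle point stands at a barrier of 10.3 kcal/mol in electronic energy above the separated molecules at ωB97M-V/def2-TZVP//B3LYP-D3(BJ)/def2-SVP in the gas phase. The blind forecast of 11.0 kcal/mol for the barrier in electronic energy above the separated molecules at ωB97M-V/def2-TZVP//B3LYP-D3(BJ)/def2-SVP in the gas phase lies 0.7 kcal/mol over the calculated value and counts as a hit. On the energy of the whole step, the blind forecast of -34.0 kcal/mol for the reaction energy in electronic energy between the separate, relaxed molecules of the two sides at ωB97M-V/def2-TZVP//B3LYP-D3(BJ)/def2-SVP in the gas phase lies 1.9 kcal/mol over the calculated value and counts as a hit.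

What does the kind of energy do to this number? As a beginning, going from electronic energy to electronic energy with zero-point energy at B3LYP-D3(BJ)/def2-SVP in the gas phase raises the barrier, counted from the separated molecules, by 2.0 kcal/mol. The enthalpy of activation is the difference in enthalpy between the saddle point and the reactants, that is, the electronic difference with zero-point and thermal terms included. For this system the calculation yields a barrier of 11.4 kcal/mol in enthalpy above the separated molecules at ωB97M-V/def2-TZVP//B3LYP-D3(BJ)/def2-SVP in the gas phase. Next comes a barrier of 23.9 kcal/mol in free energy (harmonic, 1 atm) above the separated molecules at ωB97M-V/def2-TZVP//B3LYP-D3(BJ)/def2-SVP in the gas phase. With the low modes treated otherwise it is a barrier of 24.2 kcal/mol in free energy (low modes after Grimme, 1 atm) above the separated molecules at ωB97M-V/def2-TZVP//B3LYP-D3(BJ)/def2-SVP in the gas phase. The other standard state brings a barrier of 22.0 kcal/mol in free energy (harmonic, 1 M) above the separated molecules at ωB97M-V/def2-TZVP//B3LYP-D3(BJ)/def2-SVP in the gas phase.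

What do other levels give on the same geometries? Here keeping the structures of the saddle point and of the minima on both sides as B3LYP-D3(BJ)/def2-SVP gave them, the barrier in electronic energy above the separated molecules in the gas phase is 7.1 kcal/mol at B3LYP-D3(BJ)/def2-SVP, 8.4 kcal/mol at M06-2X/6-311+G(d,p), 9.8 kcal/mol at ωB97X-D/def2-SVP and 10.3 kcal/mol at ωB97M-V/def2-TZVP.

And a surrounding medium? For toluene, going from the gas phase to the SMD (solvation model based on density) continuum model of toluene at B3LYP-D3(BJ)/def2-SVP, in electronic energy, moves the barrier, counted from the separated molecules, by 0.8 kcal/mol, which counts as about the same. For acetonitrile, going from the gas phase to the SMD (solvation model based on density) continuum model of acetonitrile at B3LYP-D3(BJ)/def2-SVP, in electronic energy, lowers the barrier, counted from the separated molecules, by 2.2 kcal/mol.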